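Reading the drawing `CCC[C@H:2](C)/[CH:9]=[CH:3]\[CH:4]=[CH2:8]>>CCC/[C:2](C)=[CH:9]/[CH:3]=[CH:4]\[CH3:8]` the way a synthetic chemist does, I start with what sits on the reacting atoms: C2 carries a methyl group, a propyl group, the hydrogen H2 and the diene chain, which it reaches through C9.

As drawn, from left to right, this step is a [1,5]-sigmatropic hydrogen shift.

The reactant is an open-chain diene of nine carbons. C2 is its one stereocentre, a saturated carbon right next to the diene. From C2 the chain runs through C9, C3 and C4 to C8, and C8 is a bare methylene end with two hydrogens. C9, C3 and C4 each carry one hydrogen, so the methyl and propyl groups on C2 are the only substituents on this five-carbon stretch. The C9-C3 double bond is drawn cis, with C2 and C4 on the same side. C3-C4 is the single bond between the two double bonds, and C4-C8 is the terminal double bond.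

H2 leaves C2 and ends up on C8, at the other end of the stretch. The H2-C2 bond breaks and the H2-C8 bond forms. In the carbon chain, C9-C3 drops to a single bond, C4-C8 drops to a single bond, C2-C9 rises to a double bond and C3-C4 rises to a double bond.

The product is again an open-chain diene. C2 is now a doubly bonded carbon holding its methyl and propyl groups, and its stereocentre is gone. C8 is a new methyl group that carries the former H2. As drawn, the new C3-C4 double bond is cis, with C9 and C8 on the same side, and the propyl group on C2 stands trans to C3 across the new C2-C9 double bond.

Barriers from the reactant at its lowest located minimum, in electronic energy, in the gas phase, on geometries optimised at B3LYP-D3(BJ)/def2-SVP.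

Between M06-2X/def2-TZVP and ωB97M-V/def2-TZVP this step's barrier moves by +0.4 kcal/mol: from 39.9 kcal/mol to 40.3 kcal/mol.

Over 502 steps of the class, computed alike, that change has a median of +0.2 kcal/mol; its middle eight tenths run from -0.4 kcal/mol to +1.0 kcal/mol: this step lies inside that span.

A small median move, +0.2 kcal/mol: on a next step of this class computed alike allow for 0.8 kcal/mol around the barrier at M06-2X/def2-TZVP with the median added: so near the sum came to the barrier at ωB97M-V/def2-TZVP in eight of ten or more of these steps.

Held against this step: the sum, 40.1 kcal/mol, lies 0.2 kcal/mol from the barrier at ωB97M-V/def2-TZVP, 40.3 kcal/mol: inside the allowance.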